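What could the forecaster see, and what was hidden? It had the drawn structures, the list of bonds that change, the level and the medium. It had no number from the calculation. I put myself in the same seat and read the drawing myself.

The step is `[H]/N=[CH:4]/[N:2](N)/[C:3](N)=[N:9]/[H]>>[H]/N=[CH:4]/[NH:9]/[C:3](N)=[N:2]\N`. In the reactant C4 is bonded to N2. N2 also carries an amino group and is bonded to C3. C3 carries an amino group of its own and is double-bonded to N9, which holds a hydrogen. In the product C4 is bonded to N9 instead. So C4-N9 forms and N2-C4 breaks. N2-C3 rises to a double bond. C3-N9 drops to a single bond. The reacting atoms C4, N2, C3 and N9 make a ring of four atoms at the saddle point. That much I commit to.

Now the forecaster's reasoning. The forecaster pictured the lone pair on N9 reaching toward C4 while the old bond to N2 stretched. It reasoned that reactant and product should be close in energy, so neither side would be strongly preferred. From that it expected a roughly symmetric, central transition state. It expected both changing bonds to be stretched to about the same length, with the breaking one guessed slightly shorter since the migrating carbon would still be held by its original partner. The forecaster thought the four-membered arrangement would cost energy. It also thought that the in-plane lone pair of the migrating group and the delocalised amidine unit should ease that cost. Its guess for the barrier was built on that balance.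

Next, the geometry from the calculation. The saddle point shows C4-N9 at 1.64 Å and N2-C4 at 1.74 Å at the transition state. The guess that the breaking bond would be slightly shorter does not hold: it is the longer one. I want the bond orders beside the lengths, and one definition comes before them: bond orders are Wiberg bond orders in the IAO basis and charges are IAO charges, at B3LYP-D3(BJ)/def2-SVP on the data set's geometries. The calculation gives a bond order of 0.70 for C4-N9 at the transition state and a bond order of 0.57 for N2-C4. The two bonds inside the amidine unit come next, with a bond order of 1.29 for N2-C3 and a bond order of 1.37 for C3-N9. On how far each changing bond has come: C4-N9 has made 58% of its change in bond order, and N2-C4 has made 51% of its change in bond order. On the pair: the two forming and breaking bonds have made 54% of their change in bond order on average.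

Now I need energies, and a convention for them: what follows is electronic energy at B3LYP-D3/TZVP in the gas phase wherever nothing else is named, with each barrier counted from the reactant as the data set optimised it on its own. The energies are the RGD1 data set's own, at B3LYP-D3/TZVP; the set assigned the saddle point to this reaction with a trained classifier and reports no path followed from it at a DFT level; bond orders and charges are ours, at B3LYP-D3(BJ)/def2-SVP on the data set's geometries. The calculation gives a 43.4 kcal/mol barrier in electronic energy at B3LYP-D3/TZVP in the gas phase (above the reactant as the data set optimised it on its own). Between the two sides it gives a reaction energy of -2.5 kcal/mol in electronic energy at B3LYP-D3/TZVP in the gas phase (between the molecules of the two sides, each as the data set optimised it on its own). For the back reaction it gives a reverse barrier of 45.9 kcal/mol in electronic energy at B3LYP-D3/TZVP in the gas phase (above the product as the data set optimised it on its own).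

Now the verdicts, one guess after another. On where the saddle point lies: the blind forecast that the transition state would be central holds: the saddle point is central. On the new bond: the blind forecast of 1.98 Å for C4-N9 at the transition state came out 0.34 Å too long. On the old bond: the forecast of 1.92 Å for N2-C4 came out 0.18 Å too long. On the height: the blind forecast of 32.0 kcal/mol for the barrier in electronic energy at B3LYP-D3/TZVP in the gas phase (above the reactant as the data set optimised it on its own) came out 11.4 kcal/mol too low.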